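The bonds to be made and broken stand in the labelled drawing `[CH3:9][OH:3].C[C:5](CCC#N)=[O:1]>>[CH2:9]=[O:3].C[C@H:5](CCC#N)[OH:1]`: H9-C5 and H3-O1 form, H9-C9 and O3-H3 break. As drawn, from left to right, this step is an uncatalysed transfer of two hydrogens from an alcohol to a carbonyl group.

Taken from the left, the alcohol is methanol, `[CH3:9][OH:3]`. C9 carries three hydrogens, H9 among them, and is joined to O3, which carries H3. C9 has no carbon substituent, so methanol brings only hydrogens to its reacting carbon. The carbonyl partner is a ketone, `C[C:5](CCC#N)=[O:1]`. Its carbonyl carbon C5 is double-bonded to O1 and bears two carbon groups: a methyl group on one side and, on the other, a chain of two methylene groups. A cyano group stands at the end of that chain, and it is bonded to none of the reacting atoms. O1 carries no hydrogen in the ketone.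

On the product side stand formaldehyde, `[CH2:9]=[O:3]`, and a secondary alcohol, `C[C@H:5](CCC#N)[OH:1]`. In formaldehyde, H9-C9 and O3-H3 are lost and C9-O3 rises to a double bond. The two remaining hydrogens on C9 take no part in any listed bond change, and O3 has C9 as its sole neighbour. In the secondary alcohol, the former H9 is bonded to C5 and the former H3 to O1, and C5-O1 drops to a single bond. C5 thereby goes from three neighbours to four: H9, O1, the methyl group and the methylene chain. These four are different, and the product is drawn with a defined configuration at C5.

The two hydrogens thus have matching origins and destinations. H9 leaves C9 and H3 leaves O3, the two atoms of the carbon-oxygen bond in methanol. H9 arrives at C5 and H3 at O1, the two atoms of the carbonyl group in the ketone. The methyl group, the two methylene groups and the cyano group are drawn unchanged on both sides of the arrow. The drawing gives the two ends of the step and is silent on the path between them. All four species are drawn neutral.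

How far a bond has come means the share that it has made of its change in Wiberg bond order between the path's two ends; energies are electronic, at B3LYP-D3(BJ)/def2-SVP, in the gas phase, counted from the complex of the two partners. This step's barrier is 35.3 kcal/mol and its reaction energy +8.4 kcal/mol. The saddle point in numbers: H9-C5 1.35 Å (bond order 0.46), H3-O1 1.19 Å (bond order 0.44), H9-C9 1.36 Å (bond order 0.47) and O3-H3 1.19 Å (bond order 0.43). On the mean the four forming and breaking bonds have come 51% of their way at the saddle point; the 93 steps of its class computed alike show a median of 51%, eight of ten between 48% and 53%: this step lies inside that span. Cut in two at their median reaction energy, +5.8 kcal/mol, these steps part so: the less uphill half has its saddle points at a median of 50%, the other half at 52%: in this class the bonds have come less far at the saddle points of the less uphill steps; this step is of the more uphill half. From class to class: of the 154 classes computed alike, the third whose median reaction energies are the most downhill (-108.0 kcal/mol to -35.0 kcal/mol) has its classes' saddle points at a median of 26%, the middle third 39%, the third at the uphill end (-10.0 kcal/mol to +38.3 kcal/mol) 51%; this step's class, at +5.8 kcal/mol, is of the last third; for related steps textbooks know this direction, the more downhill the earlier the saddle point, as the Hammond postulate. In this step's class the bonds have come within 3 points of the class's median in eight of ten or more of the steps: so much to allow for on a next step of the class; less far the less uphill that next step is.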